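`O=C1CC[N+:6](=[CH2:1])[N-:7]1.C/[N:8]=[CH:9]/CC(F)(F)F`

Two bonds have to be made, C1-N8 and N7-C9. Each joins a carbon to a nitrogen. C1-N6 drops to a single bond, and N8-C9 drops to a single bond. The step as drawn is `O=C1CC[N+:6](=[CH2:1])[N-:7]1.C/[N:8]=[CH:9]/CC(F)(F)F>>C[N:8]1[CH2:1][N:6]2CCC(=O)[N:7]2[C@@H:9]1CC(F)(F)F`. The step drawn here, read from left to right, is a 1,3-dipolar cycloaddition of an azomethine imine to an imine.

Start with the partner on the left, `[CH2:1]=[N+:6]1CCC(=O)[N-:7]1`. It is a five-membered ring with a carbonyl group and two adjacent nitrogen atoms. N6 carries the formal positive charge and is drawn doubly bonded to the methylene end C1, which stands outside the ring. N7 carries the formal negative charge and is bonded to the carbonyl carbon. The atoms of this partner that take part are C1, N6 and N7, in a row. The two opposite formal charges leave it neutral overall.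

The other partner, `C/[N:8]=[CH:9]/CC(F)(F)F`, is an open chain with no formal charge. N8 bears the methyl group and is drawn doubly bonded to C9. C9 bears one hydrogen and a methylene group that carries the trifluoromethyl group.

C1 has to reach N8, and N7 has to reach C9. A new ring then closes through C1, N6, N7, C9 and N8. The product, `C[N:8]1[CH2:1][N:6]2CCC(=O)[N:7]2[C@@H:9]1CC(F)(F)F`, has two five-membered rings that share one nitrogen-nitrogen bond. In it the formal charges on N6 and N7 are gone, N8 keeps its methyl group, and C9 keeps its hydrogen and its side chain.

The path taken here passes through the exo transition state. The path runs in one stage. Unless something else is named, an energy here is an electronic energy at B3LYP-D3(BJ)/def2-SVP in the gas phase and a barrier is counted from the complex of the two partners. By bond order is meant the Wiberg bond order in the IAO basis, by charge the IAO charge.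

What separates C1 from N8, and N7 from C9, near the start of the stretch in which the bonds change? The point at 3% of the stretch of the path in which the bonds change has an electronic energy at B3LYP-D3(BJ)/def2-SVP in the gas phase of 8.0 kcal/mol above the complex of the two partners, with 2.73 Å for C1-N8 (bond order 0.05), 2.58 Å for N7-C9 (0.06).

Where does the transition state lie? The transition state comes at 54% of the stretch of the path in which the bonds change.

Look at C1 and N8, and at N7 and C9, once more: the point at 54% of the stretch of the path in which the bonds change has an electronic energy at B3LYP-D3(BJ)/def2-SVP in the gas phase of 19.8 kcal/mol above the complex of the two partners, with 1.96 Å for C1-N8 (bond order 0.47), 2.15 Å for N7-C9 (0.36). At 54% of that stretch the path is not yet at its end: the energy there lies 40.9 kcal/mol above the minimum at the product end of the path. The calculation finds a reaction energy of -21.1 kcal/mol between the minima at the two ends of the path, in electronic energy at B3LYP-D3(BJ)/def2-SVP in the gas phase.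

How high is the climb to the transition state? It comes out as a 19.8 kcal/mol barrier above the complex of the two partners, in electronic energy at B3LYP-D3(BJ)/def2-SVP in the gas phase, set beside a 21.0 kcal/mol barrier above the complex of the two partners, in electronic energy at ωB97M-V/def2-TZVP//B3LYP-D3(BJ)/def2-SVP in the gas phase.

How far have the two forming bonds come at the transition state? At the transition state the two forming bonds stand, on average, at 42% of their change in bond order; under 40% counts as early and over 60% as late, so it is central; the per cent of the stretch measures something else, the place on the way.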